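We start at the reactant end of the path, with the two partners written out on the board and every bond as drawn. The step as drawn is `C[N-:8][N+:2]#[C:9]C(F)(F)F.CO[C@@H](C)[CH:4]=[O:5]>>CO[C@@H](C)[C@H:4]1[N:8](C)[N:2]=[C:9](C(F)(F)F)[O:5]1`.

As drawn, from left to right, this step is a 1,3-dipolar cycloaddition of a nitrile imine to a carbonyl group.

Take the left partner, `C[N-:8][N+:2]#[C:9]C(F)(F)F`, atom by atom. N8 carries a methyl group and a formal negative charge. It is bonded to N2, which carries a formal positive charge, and N2 is joined by a triple bond to C9. C9 bears the trifluoromethyl group. The right partner, `CO[C@@H](C)[CH:4]=[O:5]`, is an aldehyde: C4 carries one hydrogen, a double bond to O5, and a stereocentre bearing a methoxy group and a methyl group.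

Now we read the right-hand side of the arrow. Two bonds form, C9-O5 and N8-C4. The atoms C4, N8, N2, C9 and O5 then make a five-membered ring in `CO[C@@H](C)[C@H:4]1[N:8](C)[N:2]=[C:9](C(F)(F)F)[O:5]1`. O5-C4 drops to a single bond. C9-N2 is drawn triple on the left of the arrow and double on the right. N8-N2 is drawn single on both sides. Two things stay open for us: the place of the transition state on the path, and the order in which the two new bonds come.

We walk the path with one convention for the energies: barriers are counted from the complex of the two partners; unless something else is named they are given in electronic energy, in the gas phase, at B3LYP-D3(BJ)/def2-SVP. For the bonds, bond orders are Wiberg bond orders in the IAO basis.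

The pairs to watch along the computed path are O5 with C9 and N8 with C4. 24% into the stretch of the path in which the bonds change, the electronic energy at B3LYP-D3(BJ)/def2-SVP in the gas phase stands at 7.2 kcal/mol above the complex of the two partners; C9-O5 is 2.42 Å long (bond order 0.08), N8-C4 is 2.36 Å long (0.14).

Where does the transition state lie? The transition state comes at 47% of the stretch of the path in which the bonds change.

How high does it stand? The calculation finds a barrier in electronic energy above the complex of the two partners at B3LYP-D3(BJ)/def2-SVP in the gas phase that comes to 9.7 kcal/mol. Beside it stands a barrier in electronic energy above the complex of the two partners at ωB97M-V/def2-TZVP//B3LYP-D3(BJ)/def2-SVP in the gas phase that comes to 11.1 kcal/mol.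

How far have the two forming bonds come at the transition state? The two forming bonds have made 26% of their change in bond order at the transition state, on average: by that measure (under 40% early, over 60% late) it is early; where it lies on the way, in per cent of the stretch, is another measure.

We stay with the pairs C9 and O5, N8 and C4. 50% into the stretch of the path in which the bonds change, the electronic energy at B3LYP-D3(BJ)/def2-SVP in the gas phase stands at 9.6 kcal/mol above the complex of the two partners; C9-O5 is 2.08 Å long (bond order 0.27), N8-C4 is 2.13 Å long (0.32).

At 50% of that stretch the path is not yet at its end: the energy there lies 55.7 kcal/mol above the minimum at the product end of the path. The calculation gives a reaction energy in electronic energy between the minima at the two ends of the path at B3LYP-D3(BJ)/def2-SVP in the gas phase that comes to -46.1 kcal/mol.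

Do N8-C4 and C9-O5 change together, or one after the other? Along the path N8-C4 and C9-O5 change together.

Where on the stretch does each of them reach the midpoint of its change? N8-C4 reaches half of its change at 62% of the stretch of the path in which the bonds change, and C9-O5 reaches half of its change at 65% of that stretch.

The path runs in one stage.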